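At the reactant end of the path, before any bond has started to change, two separate molecules are present. One is `O=c1o[cH:8][cH:6][cH:4][cH:7]1`, the other `COC(=O)[C:1](CO)=[CH2:3]`, and the whole change is drawn as `O=c1o[cH:8][cH:6][cH:4][cH:7]1.COC(=O)[C:1](CO)=[CH2:3]>>COC(=O)[C@@:1]1(CO)[C@H:8]2OC(=O)[C@H:7]([CH:4]=[CH:6]2)[CH2:3]1`.

The step drawn here, read from left to right, is a Diels-Alder reaction of a 2-pyrone with an alkene.

What does the ring partner offer? It is a six-membered ring of five carbons and one oxygen, and one of the five carbons is a carbonyl carbon. The remaining four ring carbons are C7, C4, C6 and C8, each with one hydrogen. Drawn with localised bonds, C7-C4 and C6-C8 are double bonds, and C4-C6 is the single bond that links them. These four carbons make up the diene.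

What sits at the ends of that diene? C8 is bonded to the ring oxygen. C7 is bonded to the ring carbonyl carbon. The two ends therefore carry different neighbours, while C4 and C6 carry a hydrogen and their ring neighbours alone.

What does the alkene bear? Its double bond is C3-C1. C3 is a methylene end, with two hydrogens. C1 has no hydrogen and bears two groups: a methyl ester group, joined through its carbonyl carbon, and a hydroxymethyl group.

Which bonds form? Two bonds form, each between the two molecules. C7-C3 forms, joining the diene end beside the ring carbonyl carbon to the methylene end. C8-C1 forms, joining the diene end on the ring oxygen to the alkene carbon with the two groups.

What becomes of the remaining bonds? No bond breaks in the step as drawn. C7-C4 drops to a single bond. C6-C8 drops to a single bond. C3-C1 drops to a single bond. C4-C6 rises to a double bond.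

What stands at the product end? One molecule stands there, `COC(=O)[C@@:1]1(CO)[C@H:8]2OC(=O)[C@H:7]([CH:4]=[CH:6]2)[CH2:3]1`. C7 and C8 are its bridgeheads, linked by three bridges of two atoms each: C4 and C6 with their double bond, C3 and C1, and the ring carbonyl carbon with the ring oxygen. C1 still bears the methyl ester group and the hydroxymethyl group, and C3 is still a methylene carbon.

How far along the path between these two ends does the saddle point lie?

Energies are electronic, at B3LYP-D3(BJ)/def2-SVP in the gas phase, counted from the complex of the two partners; how far a bond has come means the share made of its change in Wiberg bond order between the path's two ends. This step's barrier is 22.0 kcal/mol and its reaction energy -14.2 kcal/mol. The saddle point has C7-C3 at 2.10 Å (bond order 0.45) and C8-C1 at 2.29 Å (bond order 0.31). On the mean the two forming bonds have come 40% of their way at the saddle point; the 181 steps of its class computed alike show a median of 40%, eight of ten between 37% and 43%: this step lies inside that span. Of these steps the half with a reaction energy of -14.4 kcal/mol or under has its saddle points at a median of 40%, the other half at 41%: within a point of each other: in this class the two halves do not part; this step is of the less downhill half. Three classes computed alike, in the order of their median reaction energies, each with that median and with the median of how far the bonds have come at its saddle points: a 1,2-shift of hydrogen in a singlet carbene, 127 steps: -55.2 kcal/mol, 48%; this step's class, 181 steps: -14.4 kcal/mol, 40%; a [2,3]-sigmatropic rearrangement of a propargylic sulfenate to an allenyl sulfoxide, 78 steps: +4.1 kcal/mol, 50%. Within 3 points of the median of this step's class: there lie eight of ten or more of its steps, and so much a next step of the class has to allow for. This step's reaction energy is better taken from ωB97M-V/def2-TZVP, which on the same geometries gives -23.0 kcal/mol. At ωB97M-V/def2-TZVP the median reaction energy for this step's class would be about -21 kcal/mol in place of -14.4 kcal/mol. At ωB97M-V/def2-TZVP the median reaction energy for the [2,3]-sigmatropic rearrangement of a propargylic sulfenate to an allenyl sulfoxide would be about -4 kcal/mol in place of +4.1 kcal/mol, so over half of the steps counted for it are downhill, not uphill.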